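What actually happens, bond by bond, when this diazo compound meets this thiocarbonyl group?

Let us begin with the drawing and take it slowly: `COC(=O)[CH:6]=[N+:7]=[N-:1].COC[C:2](C)=[S:8]>>COC[C@:2]1(C)[N:1]=[N:7][C@@H:6](C(=O)OC)[S:8]1`. On the left stands the diazo compound. Its carbon, C6, bears one hydrogen and an ester group. C6 is joined to N7, which carries the formal positive charge, and N7 is joined to the end atom N1, which carries the formal negative charge. The ester group therefore sits directly on one end of the chain C6, N7, N1. In the partner, C2 is double-bonded to S8. C2 also bears a methyl group and a methoxymethyl group, whose ether oxygen stands one carbon away from C2.

As drawn, from left to right, this step is a 1,3-dipolar cycloaddition of a diazo compound to a thiocarbonyl group.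

Now compare the two sides of the arrow. On the right, S8 is bonded to C6 and N1 is bonded to C2, so two bonds form: C6-S8 and N1-C2. They close a ring of five atoms, which runs C2, N1, N7, C6, S8 and back to C2. In that ring C6-N7 drops to a single bond, and S8-C2 drops to a single bond. N7 and N1 are joined by a double bond on the right, and the formal charges are gone. C6 keeps its ester group and its hydrogen, while C2 keeps its methyl and methoxymethyl groups.

What the drawing leaves open takes a calculation. Two conventions from here on: what follows is electronic energy at B3LYP-D3(BJ)/def2-SVP in the gas phase wherever nothing else is named, with each barrier counted from the complex of the two partners, and by bond order is meant the Wiberg bond order in the IAO basis.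

Watch the distance between C6 and S8, and the one between N1 and C2. At 24% of the stretch of the path in which the bonds change the electronic energy at B3LYP-D3(BJ)/def2-SVP in the gas phase is 8.8 kcal/mol above the complex of the two partners, with C6-S8 at 2.67 Å (bond order 0.12), N1-C2 at 2.43 Å (0.13).

Where does the transition state lie? The transition state lies at 46% of the stretch of the path in which the bonds change.

How high does the path climb there? The calculation places at that saddle point a barrier of 12.1 kcal/mol in electronic energy above the complex of the two partners at B3LYP-D3(BJ)/def2-SVP in the gas phase, with a barrier of 14.4 kcal/mol in electronic energy above the complex of the two partners at ωB97M-V/def2-TZVP//B3LYP-D3(BJ)/def2-SVP in the gas phase beside it.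

How far have the bond changes come at that point? Judged by how far the bond changes have come at the transition state, 34% on average (under 40% early, over 60% late), the transition state is early; the per cent of the stretch says where it lies on the way, which is another measure.

And do C6-S8 and N1-C2 change together or one after the other? Along the path C6-S8 and N1-C2 change together, and C6-S8 and N1-C2 are about equally far along at the transition state.

Where along the stretch does each of the two reach its midpoint? C6-S8 is half changed at 57% of the stretch of the path in which the bonds change, and N1-C2 is half changed at 58% of that stretch. Along the path the bonds change in one stage.

Now take the atoms C6, S8, N1 and C2 once more. At 76% of the stretch of the path in which the bonds change the electronic energy at B3LYP-D3(BJ)/def2-SVP in the gas phase is 2.0 kcal/mol above the complex of the two partners, with C6-S8 at 2.14 Å (bond order 0.73), N1-C2 at 1.83 Å (0.71).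

At 76% of that stretch the path is not yet at its end: the energy there lies 17.8 kcal/mol above the minimum at the product end of the path.

The calculation gives a reaction energy of -15.8 kcal/mol in electronic energy between the minima at the two ends of the path at B3LYP-D3(BJ)/def2-SVP in the gas phase.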